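I start with the two molecules as drawn. One is `N#C[C:4]#[N+:5][O-:6]`. Its C4 carries a cyano group and is joined to N5, which bears a formal positive charge. N5 is joined to O6, which bears the formal negative charge. The other is `CO[C:3]1=[CH:7]CCCC1=O`, a six-membered ring. Its C3 carries a methoxy group and sits next to the ring carbonyl carbon. C7 carries one hydrogen and is joined to a ring methylene.

Now the product, `CO[C@:3]12C(=O)CCC[C@H:7]1[O:6][N:5]=[C:4]2C#N`. I go through the bonds. C4-C3 forms. O6-C7 forms. C3-C7 drops to a single bond. C4-N5 drops to a double bond. At the saddle point the reacting atoms C3, C4, N5, O6 and C7 form a ring of five atoms. In the product C3 is bonded to four non-hydrogen atoms: the methoxy oxygen, the carbonyl carbon, C7 and C4.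

That is the step. How high is its barrier, and what does the step give back? Before any number I fix the convention: energies are given in electronic energy at B3LYP-D3(BJ)/def2-SVP in the gas phase, unless something else is named, and a barrier is counted from the separated molecules. The saddle point and the minima were optimised at that level, and every other level is a single point on those geometries.

For the climb at the geometry's own level, the calculation finds a 10.3 kcal/mol barrier in electronic energy above the separated molecules at B3LYP-D3(BJ)/def2-SVP in the gas phase. Across the step comes a -34.3 kcal/mol reaction energy in electronic energy between the separate, relaxed molecules of the two sides at B3LYP-D3(BJ)/def2-SVP in the gas phase.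

How does the number read at the other levels? I begin with the level that shares part of its name with the geometry's own. Here I get a 17.5 kcal/mol barrier in electronic energy above the separated molecules at B3LYP/6-31G(d)//B3LYP-D3(BJ)/def2-SVP in the gas phase. As a shift, going from B3LYP-D3(BJ)/def2-SVP to B3LYP/6-31G(d)//B3LYP-D3(BJ)/def2-SVP, in electronic energy in the gas phase, raises the barrier, counted from the separated molecules, by 7.3 kcal/mol.

Next I keep the name and take the other basis set. On the same geometries I obtain a 12.7 kcal/mol barrier in electronic energy above the separated molecules at B3LYP-D3(BJ)/def2-TZVP//B3LYP-D3(BJ)/def2-SVP in the gas phase. Against the geometry's own level, going from B3LYP-D3(BJ)/def2-SVP to B3LYP-D3(BJ)/def2-TZVP//B3LYP-D3(BJ)/def2-SVP, in electronic energy in the gas phase, raises the barrier, counted from the separated molecules, by 2.4 kcal/mol. The reaction energy here is a -30.7 kcal/mol reaction energy in electronic energy between the separate, relaxed molecules of the two sides at B3LYP-D3(BJ)/def2-TZVP//B3LYP-D3(BJ)/def2-SVP in the gas phase.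

I stay with that basis set and change the functional name. The computed value is a 13.6 kcal/mol barrier in electronic energy above the separated molecules at PBE0-D3(BJ)/def2-TZVP//B3LYP-D3(BJ)/def2-SVP in the gas phase. Here going from B3LYP-D3(BJ)/def2-SVP to PBE0-D3(BJ)/def2-TZVP//B3LYP-D3(BJ)/def2-SVP, in electronic energy in the gas phase, raises the barrier, counted from the separated molecules, by 3.4 kcal/mol.

Two levels remain. For one, going from B3LYP-D3(BJ)/def2-SVP to ωB97M-V/def2-TZVP//B3LYP-D3(BJ)/def2-SVP, in electronic energy in the gas phase, raises the barrier, counted from the separated molecules, by 4.9 kcal/mol. For the other, going from B3LYP-D3(BJ)/def2-SVP to ωB97X-D/def2-TZVP//B3LYP-D3(BJ)/def2-SVP, in electronic energy in the gas phase, raises the barrier, counted from the separated molecules, by 7.8 kcal/mol. Outside that comparison, ωB97M-V/def2-TZVP, which benchmarks usually find more accurate, gives this step a reaction energy of -45.3 kcal/mol on the same geometries.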